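Groups first, in `C1[C:9](=[CH2:8])C(=O)c2cc(OC)c(cc2C1)OC.[C:3](F)(F)F>>c12c(cc(OC)c(c1)OC)C(=O)[C:9](CC2)[CH2:8][C:3](F)(F)F`: C8 is a bare methylene end, doubly bonded to C9, and C9 sits right next to the ketone carbonyl, inside the ring fused to the dimethoxy-substituted benzene ring. C3 bears three fluorine atoms and is the radical centre of the small partner. In kind, the step is an attack of a carbon radical on the methylene end of an alkene that bears a carbonyl group. One bond forms, C8-C3, and C8-C9 becomes single. The radical site is C3 in the reactants and C9 in the product.

The forecaster expected a strongly exothermic step because a strong sigma bond would replace a weaker pi bond. A step like that should have an early transition state, with C3 distant from C8. It reasoned that the trifluoromethyl radical would need little reorganization. The forecaster reasoned that the ketone would make the alkene somewhat poor in electrons, which would create a small polar mismatch. It reasoned that the dimethoxyaryl group would push electron density back through the carbonyl group. It reasoned that an attraction between the bound partners would add a little to the height of the barrier.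

Now the geometry. The saddle point shows C8-C3 at 2.52 Å in the transition state, with C8-C9 at 1.34 Å at the saddle point. For comparison, the alkene in the reactant has a C8-C9 separation of 1.33 Å at the reactant end of the path. The product shows C8-C9 of length 1.49 Å at the product end and a C8-C3 distance of 1.51 Å at the path's product end. The blind guess of 2.40 Å for C8-C3 in the transition structure ended up 0.12 Å too short.

Next, the energies. For these, gas-phase electronic energy is meant, measured from the two partners' complex. The source of both geometries and energies is OrbMol v2 (a neural network potential). The climb comes out as a 1.2 kcal/mol barrier. The blind forecast of 3.0 kcal/mol for the barrier came out 1.8 kcal/mol too high. For the whole step, the computation returns a reaction energy of -45.7 kcal/mol between the minima at either end. Just one starting conformer and arrangement of the partners was followed. The potential approximates ωB97M-V with def2-TZVPD.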